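Look at what has to happen in `CC(C)[N-:3]/[N+:7](C)=[N:1]/C.C[CH:8]=[CH2:2]>>CC(C)[N:3]1[N:7](C)[N:1](C)[CH2:2][C@@H:8]1C`: N1-C2 and N3-C8 are the two bonds to make. Which bonds give way? No bond breaks as drawn; C2-C8 drops to a single bond, and N1-N7 drops to a single bond.

Read the left side with me. N3 carries the isopropyl group and a formal negative charge, N7 carries a methyl group and a formal positive charge, and N1 carries a methyl group. In the alkene, C8 bears the methyl group and C2 is the methylene end. The product is a ring of five atoms: N3, N7, N1, C2 and C8.

The step drawn here, read from left to right, is a 1,3-dipolar cycloaddition of an azimine to an alkene.

Where do the structures come from? The saddle point and the minima on both sides were optimised at B3LYP-D3(BJ)/def2-SVP in the gas phase. At the saddle point the reacting atoms form a ring of five atoms, and the shape is endo. Every other level you will meet here is a single point on those structures.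

So what are you asking? How high is the barrier at the geometry's own level? What does each other level give for this saddle point? And how far does each value lie from the first one?

Unless something else is named, an energy here is an electronic energy at B3LYP-D3(BJ)/def2-SVP in the gas phase and a barrier is counted from the separated molecules.

For this saddle point the calculation gives a barrier that comes to 14.1 kcal/mol above the separated molecules, in electronic energy at B3LYP-D3(BJ)/def2-SVP in the gas phase. What about a change of basis set alone? That single point yields a barrier that comes to 13.6 kcal/mol above the separated molecules, in electronic energy at B3LYP-D3(BJ)/6-31G(d)//B3LYP-D3(BJ)/def2-SVP in the gas phase. Now take a different functional with a different basis set: this single point comes out with a barrier that comes to 16.3 kcal/mol above the separated molecules, in electronic energy at M06-2X/6-311+G(d,p)//B3LYP-D3(BJ)/def2-SVP in the gas phase. The remaining level keeps that functional and changes the basis set, and there you find a barrier that comes to 18.7 kcal/mol above the separated molecules, in electronic energy at M06-2X/def2-TZVP//B3LYP-D3(BJ)/def2-SVP in the gas phase.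

Now the reaction energies, in the same order of levels. The step as drawn has a reaction energy of -33.5 kcal/mol between the separate, relaxed molecules of the two sides, in electronic energy at B3LYP-D3(BJ)/def2-SVP in the gas phase. With the basis set changed, you read a reaction energy of -33.1 kcal/mol between the separate, relaxed molecules of the two sides, in electronic energy at B3LYP-D3(BJ)/6-31G(d)//B3LYP-D3(BJ)/def2-SVP in the gas phase. The next single point yields a reaction energy of -38.2 kcal/mol between the separate, relaxed molecules of the two sides, in electronic energy at M06-2X/6-311+G(d,p)//B3LYP-D3(BJ)/def2-SVP in the gas phase. The remaining one comes out with a reaction energy of -35.4 kcal/mol between the separate, relaxed molecules of the two sides, in electronic energy at M06-2X/def2-TZVP//B3LYP-D3(BJ)/def2-SVP in the gas phase.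

How far does each barrier lie from the value at the geometry's own level? Keep the levels in the same order.

From B3LYP-D3(BJ)/def2-SVP to B3LYP-D3(BJ)/6-31G(d)//B3LYP-D3(BJ)/def2-SVP the barrier, counted from the separated molecules, moves by 0.5 kcal/mol: the two values count as about the same; both barriers are in electronic energy in the gas phase. Turning to the next level, from B3LYP-D3(BJ)/def2-SVP to M06-2X/6-311+G(d,p)//B3LYP-D3(BJ)/def2-SVP the barrier, counted from the separated molecules, rises by 2.2 kcal/mol; both barriers are in electronic energy in the gas phase. For the remaining level, from B3LYP-D3(BJ)/def2-SVP to M06-2X/def2-TZVP//B3LYP-D3(BJ)/def2-SVP the barrier, counted from the separated molecules, rises by 4.6 kcal/mol; both barriers are in electronic energy in the gas phase.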